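Groups on the reacting atoms, as drawn in `CCO[C:3](=O)[CH-:7][N+:8](C)(C)[CH2:5][CH:1]=[CH2:9]>>CCO[C:3](=O)[C@H:7]([CH2:9][CH:1]=[CH2:5])[N:8](C)C`: C7 carries one hydrogen, the formal negative charge, the ethyl ester group through its carbonyl carbon C3, and the ammonium nitrogen N8. N8 has the formal positive charge and four carbon substituents: two methyl groups, C7 and the methylene carbon C5. The step drawn here, read from left to right, is a [2,3]-sigmatropic rearrangement of an allylic sulfonium or ammonium ylide. Note to self: the labels do not run along the chain, so read them with care. C5 is the allyl carbon tied to N8, C1 is the middle alkene carbon with its one hydrogen, and C9 is the terminal methylene carbon, double-bonded to C1 in the reactant. C7, N8, C5, C1 and C9 therefore make one open chain, with C7 and C9 as its two ends. The reactant is a single molecule with no ring, and its two formal charges sit on directly bonded atoms, C7 and N8. Between the two sides, one bond forms and one breaks. C9-C7 forms and joins the two ends of that chain. C5-N8 breaks. C1-C5 rises to a double bond, and C9-C1 drops to a single bond. The two methyl groups on N8 and the ethyl group of the ester appear in none of these changes. In the product, which also has no ring and no formal charges, C7 bears a neutral dimethylamino group and is drawn as a stereocentre, and C5 is now the terminal methylene carbon of the alkene. The geometries come from B3LYP-D3(BJ)/def2-SVP; the barriers, electronic energies in the gas phase, count from the reactant at its lowest located minimum. 10.1 kcal/mol at B3LYP/def2-SVP, 8.6 kcal/mol at B3LYP-D3(BJ)/def2-SVP: this step's barrier moves by -1.5 kcal/mol between the two. Its class, 31 steps computed alike, has a median of -0.6 kcal/mol for that change, with eight of ten from -1.5 kcal/mol to +0.1 kcal/mol: this step lies at the lower edge of that span. The barrier at B3LYP/def2-SVP with the class's median added came within 0.9 kcal/mol of the barrier at B3LYP-D3(BJ)/def2-SVP in eight of ten or more of these steps: allow for as much on a next step of the class. For this step too the sum came within the allowance: 9.5 kcal/mol, 0.9 kcal/mol from its barrier at B3LYP-D3(BJ)/def2-SVP; taken as it is, the barrier at B3LYP/def2-SVP misses that at B3LYP-D3(BJ)/def2-SVP by 1.5 kcal/mol; this step is one of the 31 steps counted.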